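`C[N+:8]([C-:3](c1ccccc1F)[CH:1]=[CH2:5])=[CH2:9]>>C[N:8]1[C:3](c2ccccc2F)=[CH:1][CH2:5][CH2:9]1`

`C[C-:3]([CH:1]=[CH2:5])[N+:8](C)=[CH2:9]>>C[C:3]1=[CH:1][CH2:5][CH2:9][N:8]1C`

The two reactions drawn here belong to one class: read from left to right, each is a 1,5-electrocyclisation of a C-vinyl azomethine ylide.

The one change between the two drawings sits on C3: the 2-fluorophenyl member carries a benzene ring there, with fluorine on the ring carbon next to the point of attachment, and the methyl member carries a methyl group. Everything else in the two starting molecules is alike. Each has a chain of five atoms, running C5, C1, C3, N8, C9. C5 and C1 make up a vinyl group on C3. N8 carries a methyl group and is double-bonded to the methylene end, C9. The drawing puts a formal negative charge on C3 and a formal positive charge on N8. In both reactions the chain closes by joining its two ends: C9-C5 forms, and no bond breaks outright. Along the chain, N8-C9 drops to a single bond, C1-C5 drops to a single bond, and C3-C1 rises to a double bond. The changed group sits on neither end of the new bond: C3 lies two bonds from C5 and two bonds from C9, and it is one end of C3-C1. Each product is a neutral five-membered ring of one nitrogen and four carbons. There the changed group stays on C3, next to N8, on the ring's carbon-carbon double bond.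

At 1.0 kcal/mol or less a gap counts as too close to call; the geometries come from the gas phase for both media; the kind of energy and the level stay the same throughout: electronic energy, at B3LYP-D3(BJ)/def2-SVP; the two barriers have the same kind of zero: the reactant at its lowest located minimum. In the gas phase the calculation gives 12.0 kcal/mol for the 2-fluorophenyl member and 12.9 kcal/mol for the methyl member; the gap, 0.9 kcal/mol, is too close to call. The 2-fluorophenyl member comes to a barrier of 11.9 kcal/mol in a conductor-like polarizable continuum model of toluene, the methyl member to one of 13.0 kcal/mol: the 2-fluorophenyl member has the lower barrier, by 1.1 kcal/mol. Going from the gas phase to the conductor-like model of toluene, the barrier of the 2-fluorophenyl member moves by -0.1 kcal/mol, that of the methyl member by +0.1 kcal/mol; the methyl member's barrier less the 2-fluorophenyl member's makes a gap of +0.9 kcal/mol before the change and of +1.1 kcal/mol after, a move of 0.2 kcal/mol. Over 141 counted pairs, made of 99 reactions of this class, barriers move by 0.2 kcal/mol in the median, gaps by 0.2 kcal/mol, each taken without its sign; in eight of ten pairs the gap moves by 0.5 kcal/mol at most; where the gap is called in the gas phase, in 72 pairs, the order holds in the conductor-like model of toluene in 62, turns in none and is too close to call in 10; this pair is among those counted. If a further pair of this class is in question, the gap in the gas phase stands for the gap in the conductor-like model of toluene, give or take 0.5 kcal/mol in eight cases of ten; a single barrier moves no further here than a gap: 0.2 kcal/mol in the median against 0.2 kcal/mol; how true the continuum model is lies outside these numbers. Worked on this pair: a move of 0.2 kcal/mol, within the allowance of 0.5 kcal/mol; too close to call in the gas phase, the pair's order is called in the conductor-like model of toluene: the 2-fluorophenyl member has the lower barrier.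

How often such an estimate holds was counted on some computed cases of the class; for further cases it may hold less often.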